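`O=C(C(F)(F)F)[C:7](/[CH:3]=[CH:8]\[CH:6]=[CH2:9])=[CH2:4]`

What does putting a trifluoroacetyl group on C7, in place of a phenoxy group, do to this ring closure?

Let us begin with what the drawings show. The two reactants are `[CH2:9]=[CH:6]/[CH:8]=[CH:3]\[C:7](=[CH2:4])C(=O)C(F)(F)F`, the trifluoroacetyl member, and `[CH2:9]=[CH:6]/[CH:8]=[CH:3]\[C:7](=[CH2:4])Oc1ccccc1`, the phenoxy member. Both carry the same chain of six carbons, C4, C7, C3, C8, C6 and C9, with three double bonds along it. The two ends of that chain join, and C9-C4 is the new bond; the whole change reads `O=C(C(F)(F)F)[C:7](/[CH:3]=[CH:8]\[CH:6]=[CH2:9])=[CH2:4]>>O=C(C(F)(F)F)[C:7]1=[CH:3][CH:8]=[CH:6][CH2:9][CH2:4]1`. The group that differs stands on C7. C7 takes on no new bond itself, but it sits next to C4, an atom that does. In the trifluoroacetyl member C7 carries a carbonyl carbon, and in the phenoxy member it carries an oxygen with a benzene ring on it.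

Here is what the forecaster reasoned from the structures. The forecaster reasoned that the phenoxy oxygen would donate into the double bond to C4 and would lose part of that donation at the transition state. That donation should stabilize the reactant more than the transition state and should hold the barrier up. The forecaster argued that the trifluoroacetyl carbonyl would withdraw from the chain and would draw on the cyclic array of electrons at the transition state. It expected the trifluoroacetyl member to close with the lower barrier, and it guessed a size for the gap.

Now for the energies: energies are given in electronic energy at ωB97M-V/def2-TZVP//B3LYP-D3(BJ)/def2-SVP in the gas phase, unless something else is named, and a barrier is counted from the reactant at its lowest located minimum. On the order of the two barriers, the blind forecast that the trifluoroacetyl member would have the lower barrier holds: the barrier in electronic energy above the reactant at its lowest located minimum at ωB97M-V/def2-TZVP//B3LYP-D3(BJ)/def2-SVP in the gas phase for the phenoxy member, 29.3 kcal/mol, is higher than that for the trifluoroacetyl member, 23.6 kcal/mol. As for the size of the gap, the blind forecast of 2.0 kcal/mol for the gap by which the trifluoroacetyl member would lie below the other, both barriers taken in electronic energy above the reactant at its lowest located minimum at ωB97M-V/def2-TZVP//B3LYP-D3(BJ)/def2-SVP in the gas phase, came out 3.7 kcal/mol too small. Going from the phenoxy group to the trifluoroacetyl group on C7, the barrier in electronic energy above the reactant at its lowest located minimum at ωB97M-V/def2-TZVP//B3LYP-D3(BJ)/def2-SVP in the gas phase of the trifluoroacetyl member lies 5.7 kcal/mol below that of the phenoxy member.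

Next come the transition states of the two members. The charges are IAO charges and the bond orders are of Wiberg's kind, in the IAO basis, at B3LYP-D3(BJ)/def2-SVP. Take the position along the path: the transition state of the phenoxy member is central, and the transition state of the trifluoroacetyl member is early. The new bond has two ends to ask about. Start at C4, the end beside the group that was changed. The charge on C4 at the transition state of the phenoxy member, -0.31 e, is more negative than that at the transition state of the trifluoroacetyl member, -0.24 e. At C9, the other end of the new bond, the charge on C9 at the transition state of the phenoxy member, -0.26 e, and that at the transition state of the trifluoroacetyl member, -0.27 e, are about the same.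

Where the step ends comes next, with the products `O=C(C1=CC=CCC1)C(F)(F)F` and `C1=CCCC(Oc2ccccc2)=C1`: the reaction energy in electronic energy between the separate, relaxed molecules of the two sides at ωB97M-V/def2-TZVP//B3LYP-D3(BJ)/def2-SVP in the gas phase for the phenoxy member, -21.7 kcal/mol, is higher than that for the trifluoroacetyl member, -27.0 kcal/mol. One more pair of barriers remains to set beside the first: the barrier in electronic energy above the reactant at its lowest located minimum at B3LYP-D3(BJ)/def2-SVP in the gas phase for the phenoxy member, 26.9 kcal/mol, is higher than that for the trifluoroacetyl member, 20.1 kcal/mol.

Does the charge on C4 at the transition state go along with the barrier here?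

In this pair the lower barrier in electronic energy above the reactant at its lowest located minimum at ωB97M-V/def2-TZVP//B3LYP-D3(BJ)/def2-SVP in the gas phase goes with the less negative charge on C4 at the transition state.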